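The bonds to be made and broken are read off the labels of the reaction `COC(=O)[CH:7]=[N+:3]=[N-:4].C[CH:9]=[S:5]>>COC(=O)[C@H:7]1[N:3]=[N:4][C@H:9](C)[S:5]1`. As drawn, from left to right, this step is a 1,3-dipolar cycloaddition of a diazo compound to a thiocarbonyl group. Two new bonds have to be made, C7-S5 and N4-C9. Nothing is severed outright in the drawing: C7-N3 drops to a single bond, and S5-C9 drops to a single bond. N3 and N4 are joined by a double bond on both sides of the arrow as drawn. The diazo partner `COC(=O)[CH:7]=[N+:3]=[N-:4]` holds an open chain of three atoms, C7, N3 and N4, with a positive formal charge on N3 and a negative formal charge on N4. C7 bears one hydrogen and the methyl ester group, attached through the carbonyl carbon of the ester. N3 and N4 bear no substituent, and N4 is the terminal atom of the chain. The thiocarbonyl partner `C[CH:9]=[S:5]` is a thioaldehyde with no formal charges: C9 bears one hydrogen and a methyl group and carries a double bond to S5, the terminal atom. The carbon end of the diazo chain is joined to sulfur, and its terminal nitrogen is joined to carbon. At the saddle point the reacting atoms C7, N3, N4, C9 and S5 form a ring of five atoms. The product `COC(=O)[C@H:7]1[N:3]=[N:4][C@H:9](C)[S:5]1` has a five-membered ring closed by the new bonds and carries no formal charges. C7 now bears hydrogen, the ester group, N3 and S5, and C9 now bears hydrogen, the methyl group, N4 and S5; both are stereocentres. Barriers from the separated molecules, in electronic energy, in the gas phase, on geometries optimised at B3LYP-D3(BJ)/def2-SVP. This step's barrier reads 4.7 kcal/mol at B3LYP-D3(BJ)/def2-SVP and 8.3 kcal/mol at ωB97M-V/def2-TZVP, a move by +3.6 kcal/mol. Its class, 30 steps computed alike, has a median of +4.0 kcal/mol for that change, with eight of ten from +3.2 kcal/mol to +4.8 kcal/mol: this step lies inside that span. A next step of this class computed alike: its barrier at B3LYP-D3(BJ)/def2-SVP plus the class's median, give or take 0.8 kcal/mol, is what to expect at ωB97M-V/def2-TZVP: it held in eight of ten or more of these steps. On this step itself 4.7 kcal/mol with the median added gives 8.7 kcal/mol, 0.4 kcal/mol from the 8.3 kcal/mol at ωB97M-V/def2-TZVP: within that allowance; without the median added the miss is 3.6 kcal/mol; this step is itself among the 30 steps counted.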